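Question: for the addition of `CN(C)C(=O)[CH:1]=[N+:4]=[N-:7]` to `C/[CH:8]=[CH:5]/C=O`, say which bonds change, where the transition state lies, and in what sequence the new bonds are made.

The reacting atoms form a ring of five: C1, N4 and N7 from the diazo compound, C5 and C8 from the alkene. With labels, the reaction is `CN(C)C(=O)[CH:1]=[N+:4]=[N-:7].C/[CH:8]=[CH:5]/C=O>>CN(C)C(=O)[C@@H:1]1[N:4]=[N:7][C@@H:5](C=O)[C@@H:8]1C`. In the diazo partner C1 carries the dimethylamide carbonyl group and one hydrogen. It is drawn with a double bond to N4, which bears the formal positive charge, and N7 at the end of the chain bears the formal negative charge. In the second partner C8 carries the methyl group and C5 carries the aldehyde group, and the two are joined by a double bond.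

Two bonds form: C1-C8 is a new bond between carbon atoms, and N7-C5 is a new bond between nitrogen and carbon. In the drawn product C1-N4 drops to a single bond and C8-C5 drops to a single bond. N4 and N7 are drawn with a double bond in the product and neither carries a formal charge there. C1, C5 and C8 each become stereocentres of the new heterocycle.

Three things are open. Do the two new bonds change as a pair or in sequence? Where on the path does the transition state lie? How high is the barrier?

Two conventions are needed for the walk from the reactant end to the product end. For the bonds, by bond order is meant the Wiberg bond order in the IAO basis. For the energies, the level is B3LYP-D3(BJ)/def2-SVP in the gas phase and the energies are given in electronic energy, unless something else is named; a barrier is counted from the complex of the two partners.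

The thing to look at on the reactant side of the path is the pair of contacts that are to become bonds, one at the carbon end of the diazo unit and one at its nitrogen end. In the calculation, at 25% of the stretch of the path in which the bonds change the electronic energy at B3LYP-D3(BJ)/def2-SVP in the gas phase is 17.2 kcal/mol above the complex of the two partners, with C1-C8 at 2.27 Å (bond order 0.24), N7-C5 at 2.54 Å (0.12).

The next matter is the top of the profile and its place on the path. According to the computed path, the transition state lies at 38% of the stretch of the path in which the bonds change. The energy there amounts to a 19.7 kcal/mol barrier in electronic energy above the complex of the two partners at B3LYP-D3(BJ)/def2-SVP in the gas phase. A single-point energy on the same geometry gives a 20.7 kcal/mol barrier in electronic energy above the complex of the two partners at ωB97M-V/def2-TZVP//B3LYP-D3(BJ)/def2-SVP in the gas phase.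

Beyond the top, the same two contacts are followed to the product end, where the heterocycle is to be closed at both of its new junctions. The computed path shows that at 96% of the stretch of the path in which the bonds change the electronic energy at B3LYP-D3(BJ)/def2-SVP in the gas phase is 5.6 kcal/mol below the complex of the two partners, with C1-C8 at 1.57 Å (bond order 0.94), N7-C5 at 1.68 Å (0.83).

The question of sequence remains, and the bond orders followed along the whole path settle it: along the path C1-C8 changes before N7-C5.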